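Of the two bonds that this step makes, which has come further at its transition state? You start, as always, from the drawing: `Fc1ccc([C:1]#[CH:6])cc1.C1CO[BH:7]O1>>Fc1ccc([C:1](=[CH2:6])[B:7]2OCCO2)cc1`. The step drawn here, read from left to right, is a hydroboration of an alkyne by a free monomeric borane, boron and hydrogen adding to one side over four centres. Partner A is `[CH:6]#[C:1]c1ccc(F)cc1`, which bears C1 and C6, and partner B is `[BH:7]1OCCO1`, which bears B7 and H7.

Now read the structures with me. Partner B is a five-membered ring. In that ring, B7 sits between two oxygens and carries H7. In partner A, C1 bears the ring with the fluorine, and C6 is the terminal carbon, which already has a hydrogen of its own. What has to happen? Two bonds form, C1-B7 and C6-H7, and one breaks, B7-H7. C1-C6 is drawn triple on the left and double on the right. So boron ends up on the carbon that bears the ring, and H7 on the terminal carbon. That leaves you with some open questions. How far has each bond travelled at the saddle point? Which partner gives electrons? What does it cost to bend each partner into shape? And how high is the climb?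

Take the geometry to begin with. The saddle point shows 1.77 Å for C1-B7 and 1.65 Å for C6-H7 and 1.28 Å for B7-H7 at the transition state. For comparison, the breaking bond starts out with B7-H7 measuring 1.20 Å at the reactant end of the path. At the other end of the path, you find C1-B7 measuring 1.56 Å at the product end of the path and C6-H7 measuring 1.09 Å.

Lengths are one measure of progress, and you want a second one. By bond order is meant the Wiberg bond order in the IAO basis, by charge the IAO charge, at B3LYP-D3(BJ)/def2-SVP. How far has each bond come, then? C1-B7 has made 51% of its change in bond order at the transition state, and C6-H7 has made 20% of its change in bond order. B7-H7 has made 34% of its change in bond order. There is the answer to our opening question: C1-B7 is further along than C6-H7 at the transition state. And where does this point lie between the two ends? The transition state is early, and the three forming and breaking bonds have made 35% of their change in bond order on average at the transition state. The path has a single stage.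

What moves at the saddle point? The optimised structure has a single imaginary frequency of 665i cm-1, and of the stretching of the three forming and breaking bonds in the imaginary mode, C6-H7 makes up 80%.

Which way do the electrons go? Partner A has given up 0.18 e of charge at the transition state, and partner B has taken up 0.18 e of charge at the transition state.

Now you can put energies on all this. Here the level is ωB97M-V/def2-TZVP//B3LYP-D3(BJ)/def2-SVP in the gas phase, energies are told in electronic energy and a barrier is measured from the complex of the two partners, save where something else is named. What does the bending cost? The electronic distortion energy of partner A at B3LYP-D3(BJ)/def2-SVP in the gas phase, 7.7 kcal/mol, is smaller than that of partner B, 29.0 kcal/mol. Once the two bent partners meet, the calculation finds an electronic interaction energy of -6.0 kcal/mol between the two distorted partners at the transition state at B3LYP-D3(BJ)/def2-SVP in the gas phase.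

How high is the climb, then? For the step as a whole, the calculation gives a 39.4 kcal/mol barrier at ωB97M-V/def2-TZVP//B3LYP-D3(BJ)/def2-SVP in the gas phase, in electronic energy, above the complex of the two partners. And where does the step end? The computed path closes with a -42.3 kcal/mol reaction energy at ωB97M-V/def2-TZVP//B3LYP-D3(BJ)/def2-SVP in the gas phase, in electronic energy, between the minima at the two ends of the path.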